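`C[n:9]1[n:7][n:6][c:5](-c2ccccc2-c2ccncc2)[n:4]1`

The question: how high is the barrier of the step drawn below, counted from which starting point and at which level of theory?

The reactant is built on a five-membered ring of four nitrogen atoms and one carbon atom. Going round the ring, N9 is bonded to N7, N7 to N6, N6 to C5, C5 to N4 and N4 back to N9. A methyl group sits on N9, while N7, N6 and N4 carry no substituent. C5 bears a phenyl ring, and the ortho position of that phenyl ring carries a pyridyl ring. The reaction as drawn is `C[n:9]1[n:7][n:6][c:5](-c2ccccc2-c2ccncc2)[n:4]1>>C[N-:9][N+:4]#[C:5]c1ccccc1-c1ccncc1.[N:7]#[N:6]`. Two bonds break, C5-N6 and N9-N7, and N7 with N6 leaves as dinitrogen. The other product keeps N9, N4 and C5 as an open chain, with a formal minus charge on N9, a formal plus charge on N4 and a triple bond from N4 to C5.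

The step drawn here, read from left to right, is a loss of dinitrogen from a 2,5-disubstituted tetrazole to a nitrile imine.

The forecaster reasoned that the stable ring and the two strong breaking bonds would set the height of the barrier. The forecaster expected an uphill step in electronic energy; it reasoned that the charge-separated nitrile imine and the lost ring would outweigh the very stable dinitrogen.

For the numbers, the level is ωB97M-V/def2-TZVP//B3LYP-D3(BJ)/def2-SVP in the gas phase and the energies are given in electronic energy, unless something else is named; a barrier is counted from the reactant at its lowest located minimum. The calculation gives the step a 50.5 kcal/mol barrier in electronic energy above the reactant at its lowest located minimum at ωB97M-V/def2-TZVP//B3LYP-D3(BJ)/def2-SVP in the gas phase. On the height of the climb, the blind forecast of 40.0 kcal/mol for the barrier in electronic energy above the reactant at its lowest located minimum at ωB97M-V/def2-TZVP//B3LYP-D3(BJ)/def2-SVP in the gas phase came out 10.5 kcal/mol too low.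

The path has a starting point of its own, which gives a 50.5 kcal/mol barrier in electronic energy above the minimum at the reactant end of the path at ωB97M-V/def2-TZVP//B3LYP-D3(BJ)/def2-SVP in the gas phase.

Now the level of theory. On the geometries optimised at B3LYP-D3(BJ)/def2-SVP, the saddle point's and those of the minima on both sides, the barrier in electronic energy above the reactant at its lowest located minimum in the gas phase comes to 42.0 kcal/mol at B3LYP-D3(BJ)/def2-SVP, 41.4 kcal/mol at B3LYP/6-31G(d), 49.4 kcal/mol at M06-2X/def2-TZVP and 50.5 kcal/mol at ωB97M-V/def2-TZVP. Each of the other levels can be set against the level that made the geometries. In electronic energy in the gas phase, the change from B3LYP-D3(BJ)/def2-SVP to B3LYP/6-31G(d)//B3LYP-D3(BJ)/def2-SVP moves the barrier, counted from the reactant at its lowest located minimum, by 0.6 kcal/mol, which counts as about the same. In electronic energy in the gas phase, the change from B3LYP-D3(BJ)/def2-SVP to M06-2X/def2-TZVP//B3LYP-D3(BJ)/def2-SVP raises the barrier, counted from the reactant at its lowest located minimum, by 7.4 kcal/mol.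

Last comes where the step leads. The step ends with a reaction energy in electronic energy between the minima at the two ends of the path at B3LYP-D3(BJ)/def2-SVP in the gas phase that comes to 20.9 kcal/mol. The calculation also reports a reaction energy in electronic energy between the minima at the two ends of the path at ωB97M-V/def2-TZVP//B3LYP-D3(BJ)/def2-SVP in the gas phase that comes to 23.6 kcal/mol. The third figure is a reaction energy in electronic energy between the separate, relaxed molecules of the two sides at ωB97M-V/def2-TZVP//B3LYP-D3(BJ)/def2-SVP in the gas phase that comes to 25.3 kcal/mol. The blind forecast of 18.0 kcal/mol for the reaction energy in electronic energy between the separate, relaxed molecules of the two sides at ωB97M-V/def2-TZVP//B3LYP-D3(BJ)/def2-SVP in the gas phase came out 7.3 kcal/mol too low.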